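`N#CC[C@@H:5]1[CH2:9][C:1](c2ccccc2)=[N:2]1`

Four bonds are at stake here, C9-C5, C9-C1, N2-C5 and C1-N2, in `N#CC[C@@H:5]1[CH2:9][C:1](c2ccccc2)=[N:2]1>>N#CC/[CH:5]=[N:2]\[C:1](c1ccccc1)=[CH2:9]`.

As drawn, from left to right, this step is a four-electron ring opening of a 1-azetine.

The molecule on the left holds a ring of four atoms: C1, N2, C5 and C9. C1 and N2 share a double bond, and the other three ring links, N2-C5, C9-C5 and C9-C1, are single bonds. C1 bears a phenyl group and no hydrogen. N2 bears no hydrogen and is bonded to the ring atoms C1 and C5 alone. C9 is a ring methylene with two hydrogens, and it stands between C1 and C5. C5 bears one hydrogen and a cyanomethyl group, which is a methylene joined to a cyano group. With four different substituents, C5 is the one stereocentre of the molecule.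

One link between ring atoms has to be cut: C9-C5 breaks. No bond forms between atoms that were apart in the ring. The other three changes are changes of order along the chain of atoms from C9 through C1 and N2 to C5. C9-C1 rises to a double bond. C1-N2 drops to a single bond. N2-C5 rises to a double bond. The phenyl group on C1, the cyanomethyl group and hydrogen on C5, and the two hydrogens on C9 all stay on the atoms that bore them.

What is new in the product is an open chain in which the double bonds C9-C1 and N2-C5 flank the single bond C1-N2. C9 is now a methylene end, and C5 is no longer a stereocentre. As drawn, the cyanomethyl group and C1 stand on the same side of the N2-C5 double bond. The phenyl ring is the only ring left.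

In this class one molecule passes through the saddle point; level, geometries and harmonic frequencies: B3LYP-D3(BJ)/def2-SVP; an ideal gas, 298.15 K, 1 atm; barriers count from the reactant at its lowest located minimum. Added here are the changes in zero-point energy and thermal enthalpy and the entropy term, which is minus the temperature times the change in entropy. 39.6 kcal/mol in electronic energy, 38.0 kcal/mol in free energy: a correction of -1.6 kcal/mol. Four in five of 329 counted reactions of the class show a correction from -2.4 kcal/mol to -1.1 kcal/mol, median -1.6 kcal/mol; here it lies inside that range. A margin of 0.8 kcal/mol around the electronic barrier less 1.6 kcal/mol took in at least four in five of these reactions: keep it for a further reaction. For this reaction the median correction gives 38.0 kcal/mol, the computed barrier 38.0 kcal/mol: a gap of 0.0 kcal/mol, inside the margin.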